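In the step `C[C:2](=[CH2:9])[CH2:5][S@@:8](C)=[N:6]C(=O)c1ccccc1>>C[C:2]([CH2:9][N:6](C(=O)c1ccccc1)[S:8]C)=[CH2:5]`, which bonds are made and broken, and what stands at the reacting atoms?

The bond C9-N6 forms and the bond C5-S8 breaks. As drawn, from left to right, this step is a [2,3] rearrangement of an allyl sulfilimine to an N-allyl sulfenamide.

The reactant is drawn as a neutral molecule with S8 at its centre. S8 bears three groups: a methyl group, the methylene carbon C5, and N6, to which it is drawn with a double bond. It also carries a stereo mark. N6 bears a benzoyl group, a carbonyl carbon with a phenyl ring on it, and has no hydrogen. C5 is joined to C2, and C2 bears a methyl group and a double bond to the terminal methylene carbon C9. The atoms N6, S8, C5, C2 and C9 make an open chain of five, and the new bond joins the two ends of that chain.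

In the product, N6 has three neighbours, all on single bonds: the carbonyl carbon of the benzoyl group, S8 and C9. S8 has two neighbours, N6 and its methyl group, and carries no stereo mark. C9 is now a methylene carbon bound to C2, and C5 is now the terminal methylene carbon. C2-C5 rises to a double bond and C9-C2 drops to a single bond. The bond between sulfur and nitrogen is drawn double in the reactant and single in the product.

The geometries come from B3LYP-D3(BJ)/def2-SVP and stay the same at both levels; a reaction energy is the difference between the reactant and the product, each at its lowest located minimum; electronic energies in the gas phase are used throughout. At B3LYP-D3(BJ)/def2-SVP this step's reaction energy is -23.0 kcal/mol; at B3LYP-D3(BJ)/def2-TZVP it is -15.0 kcal/mol, a shift of +8.0 kcal/mol. For this class (70 counted steps), the same change of level shifts the reaction energy by +8.7 kcal/mol in the median, by +7.9 kcal/mol to +9.6 kcal/mol in eight of ten; this step is among those counted and lies inside that span. For a further step of this class, the class's rule gives that step's reaction energy at B3LYP-D3(BJ)/def2-TZVP as the one at B3LYP-D3(BJ)/def2-SVP plus 8.7 kcal/mol, usually to within 0.9 kcal/mol (how far that span reaches from its median); that margin is on the change of level alone. Applied to this step, the rule turns -23.0 kcal/mol into -14.3 kcal/mol (plus 8.7 kcal/mol); the value computed at B3LYP-D3(BJ)/def2-TZVP is -15.0 kcal/mol, 0.7 kcal/mol away, inside the margin; taken over unchanged, the value at B3LYP-D3(BJ)/def2-SVP would lie 8.0 kcal/mol from the one at B3LYP-D3(BJ)/def2-TZVP.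

How often such an estimate holds was counted on some computed cases of the class; for further cases it may hold less often.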